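What could the forecaster see? The two drawn structures, the list of bonds that change, the level and the medium. What could it not see? Any number of the calculation. I start where it started.

The reactant is `O=[C:5](O)[CH2:1]/[C:3](O)=[CH:2]/O`. The product is `O=[C:5](O)[C@@:3]1(O)[C@H:2](O)[CH2:1]1`. I read the labels. C5 is the carboxyl carbon. It hangs on the methylene carbon C1. C1 is joined to C3, and C3 is doubly bonded to C2. C3 and C2 each bear a hydroxyl group. In the product C1, C2 and C3 make a three-membered ring, and C5 sits on C3. So C1-C5 breaks. C5-C3 forms. C1-C2 forms, and that closes the ring.

Now the forecaster's reasoning. The forecaster pictured the carboxyl carbon passing through a bridged arrangement, partly bonded to both of its partners at once. It reasoned that such a carbon would be a poor migrating group. The forecaster thought that the hydroxyl groups would help somewhat, but it judged that the help would not be enough. It reasoned that a full single bond and a pi bond would have to be given up while two new single bonds form, one of them in a small ring. A costly climb was therefore expected. The forecaster assumed that the product would lie above the reactant, and it concluded that the transition state should therefore sit toward the product side. The breaking bond should then be clearly stretched there. The new bond from the carboxyl carbon was expected to be only partly made.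

On to the calculation. I take the geometry of the saddle point before anything else. The reacting atoms form a ring of four atoms there. I look at the new bond to the carboxyl carbon: the optimised saddle point has a C5-C3 distance of 1.65 Å at the transition state. The forecast of 2.05 Å for C5-C3 is 0.40 Å longer than the calculated value. For scale, the finished bond shows a C5-C3 distance of 1.49 Å at the product end of the path.

Next, the bond that has to go. I begin at the minimum, which has a C1-C5 distance of 1.52 Å at the reactant end of the path. The saddle point then carries a C1-C5 distance of 1.53 Å at the transition state. On this bond, the forecast of 1.95 Å for C1-C5 is 0.42 Å longer than the calculated value.

The ring closure remains. In the computed structure I find a C1-C2 distance of 2.06 Å.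

How high is the climb? A convention comes in here: what follows is electronic energy at B3LYP-D3(BJ)/def2-SVP in the gas phase wherever nothing else is named, with each barrier counted from the minimum at the reactant end of the path. I take the two single-point levels and then the geometry level. One gives a 76.0 kcal/mol barrier in electronic energy above the minimum at the reactant end of the path at M06-2X/def2-TZVP//B3LYP-D3(BJ)/def2-SVP in the gas phase. The other gives a 76.3 kcal/mol barrier in electronic energy above the minimum at the reactant end of the path at ωB97M-V/def2-TZVP//B3LYP-D3(BJ)/def2-SVP in the gas phase. At the level of the geometry itself stands a 79.5 kcal/mol barrier in electronic energy above the minimum at the reactant end of the path at B3LYP-D3(BJ)/def2-SVP in the gas phase. The blind forecast of 55.0 kcal/mol for the barrier in electronic energy above the minimum at the reactant end of the path at B3LYP-D3(BJ)/def2-SVP in the gas phase lies 24.5 kcal/mol under the calculated value. The two ends of the path are separated by a reaction energy of 14.2 kcal/mol in electronic energy between the minima at the two ends of the path at B3LYP-D3(BJ)/def2-SVP in the gas phase.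

How far have the bonds come at the top? A word on terms: by bond order is meant the Wiberg bond order in the IAO basis, by charge the IAO charge. I go bond by bond. C5-C3 has made 70% of its change in bond order at the transition state. C1-C2 has made 42% of its change in bond order. C1-C5 has made 10% of its change in bond order. Over all of them, the three forming and breaking bonds have made 41% of their change in bond order on average. As for where the saddle point sits, the blind forecast that the transition state would be late does not hold: the transition state is central.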